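I start with the ring, `Cl[C:3]1=[C:6](Cl)[C:8](=[O:5])[C:2](=[O:1])[O:4]1`. It has five members. C2 carries O1 and sits between O4 and C8. C8 carries O5. C3 and C6 each carry a chlorine, and a double bond joins them.

Now the whole step: `Cl[C:3]1=[C:6](Cl)[C:8](=[O:5])[C:2](=[O:1])[O:4]1>>[O+:1]#[C-:2].Cl[C:3](=[O:4])[C:6](Cl)=[C:8]=[O:5]`.

The step drawn here, read from left to right, is a loss of carbon monoxide from a furan-2,3-dione to an alpha-oxoketene.

I read off the changes. O4-C2 breaks and C2-C8 breaks, so two bonds are lost. C2 leaves with O1 as carbon monoxide. O4-C3 rises to a double bond. C6-C3 drops to a single bond. C8-C6 rises to a double bond.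

How hard should this be? The forecaster reasoned that the O4-C2 bond and the C2-C8 bond were both fairly strong. It reasoned that conjugation in the forming ketene and the stability of carbon monoxide would keep the barrier below a simple bond homolysis. The forecaster expected the chlorine on C6 to stabilise the developing ketene (probably a mistake, as chlorine generally destabilises a ketene), and it expected the chlorine on C3 to give the freed oxygen a comfortable place. On that reasoning, both should bring the barrier somewhat below that of unsubstituted analogues. The forecaster judged that trading the two broken bonds for the triple bond of carbon monoxide, a new double bond on C3 and the ketene would leave the step uphill in electronic energy.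

I need numbers now. The level is ωB97M-V/def2-TZVP//B3LYP-D3(BJ)/def2-SVP in the gas phase and the energies are given in electronic energy, unless something else is named; a barrier is counted from the reactant at its lowest located minimum. The calculation gives a barrier of 22.4 kcal/mol in electronic energy above the reactant at its lowest located minimum at ωB97M-V/def2-TZVP//B3LYP-D3(BJ)/def2-SVP in the gas phase. The blind forecast of 31.0 kcal/mol for the barrier in electronic energy above the reactant at its lowest located minimum at ωB97M-V/def2-TZVP//B3LYP-D3(BJ)/def2-SVP in the gas phase came out 8.6 kcal/mol too high.

I go through the kinds of energy, one at a time. With zero-point energy I arrive at a barrier of 19.8 kcal/mol in electronic energy with zero-point energy above the reactant at its lowest located minimum at ωB97M-V/def2-TZVP//B3LYP-D3(BJ)/def2-SVP in the gas phase. Enthalpy brings me to a barrier of 20.5 kcal/mol in enthalpy above the reactant at its lowest located minimum at ωB97M-V/def2-TZVP//B3LYP-D3(BJ)/def2-SVP in the gas phase.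

The free energy of activation is the difference in free energy between the saddle point and the reactant, and a rate constant depends on it. The harmonic treatment gives me a barrier of 18.6 kcal/mol in free energy (harmonic, 1 atm) above the reactant at its lowest located minimum at ωB97M-V/def2-TZVP//B3LYP-D3(BJ)/def2-SVP in the gas phase. Treating the low modes after Grimme, I get a barrier of 19.0 kcal/mol in free energy (low modes after Grimme, 1 atm) above the reactant at its lowest located minimum at ωB97M-V/def2-TZVP//B3LYP-D3(BJ)/def2-SVP in the gas phase. On the other standard state I have a barrier of 18.6 kcal/mol in free energy (harmonic, 1 M) above the reactant at its lowest located minimum at ωB97M-V/def2-TZVP//B3LYP-D3(BJ)/def2-SVP in the gas phase, and with the low modes after Grimme a barrier of 19.0 kcal/mol in free energy (low modes after Grimme, 1 M) above the reactant at its lowest located minimum at ωB97M-V/def2-TZVP//B3LYP-D3(BJ)/def2-SVP in the gas phase.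

Now I keep the geometries and swap the method. Keeping the structures of the saddle point and of the minima on both sides as B3LYP-D3(BJ)/def2-SVP gave them, the barrier in electronic energy above the reactant at its lowest located minimum in the gas phase is 21.6 kcal/mol at B3LYP-D3(BJ)/def2-SVP, 19.1 kcal/mol at B3LYP-D3(BJ)/def2-TZVP, 23.5 kcal/mol at M06-2X/def2-TZVP, 24.1 kcal/mol at ωB97X-D/def2-TZVP and 22.4 kcal/mol at ωB97M-V/def2-TZVP.

I take the shifts singly. Set against B3LYP-D3(BJ)/def2-SVP, B3LYP-D3(BJ)/def2-TZVP//B3LYP-D3(BJ)/def2-SVP lowers the barrier, counted from the reactant at its lowest located minimum, by 2.5 kcal/mol, both in electronic energy in the gas phase. Set against B3LYP-D3(BJ)/def2-SVP, M06-2X/def2-TZVP//B3LYP-D3(BJ)/def2-SVP raises the barrier, counted from the reactant at its lowest located minimum, by 1.9 kcal/mol, both in electronic energy in the gas phase. Set against B3LYP-D3(BJ)/def2-SVP, ωB97X-D/def2-TZVP//B3LYP-D3(BJ)/def2-SVP raises the barrier, counted from the reactant at its lowest located minimum, by 2.5 kcal/mol, both in electronic energy in the gas phase.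

Where does the step lead? The path ends at a 6.6 kcal/mol reaction energy in electronic energy between the minima at the two ends of the path at ωB97M-V/def2-TZVP//B3LYP-D3(BJ)/def2-SVP in the gas phase. The geometry's own method has a 10.7 kcal/mol reaction energy in electronic energy between the minima at the two ends of the path at B3LYP-D3(BJ)/def2-SVP in the gas phase. The separated fragments show a 6.9 kcal/mol reaction energy in electronic energy between the separate, relaxed molecules of the two sides at ωB97M-V/def2-TZVP//B3LYP-D3(BJ)/def2-SVP in the gas phase. The blind forecast of 7.0 kcal/mol for the reaction energy in electronic energy between the separate, relaxed molecules of the two sides at ωB97M-V/def2-TZVP//B3LYP-D3(BJ)/def2-SVP in the gas phase came out 0.1 kcal/mol too high, which counts as a hit.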